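Let us start with what stands on the board, the step as drawn: `FC(F)C[C:4](CC(F)F)=[O+:7][O-:3].CC[OH:1]>>CC[O:1][C:4](CC(F)F)(CC(F)F)[O:7][OH:3]`. Take the left-hand molecule and look at C4. It carries two identical arms, each a methylene joined to a carbon that bears two fluorines, and it has a double bond to O7. O7 bears the formal positive charge and is bonded on to O3, which bears the formal negative charge. The partner is ethanol, in which O1 is bonded to an ethyl group and to H1.

The step drawn here, read from left to right, is an addition of the O-H bond of a single water or alcohol molecule across a carbonyl oxide, computed in the gas phase.

Now we read across the arrow. C4-O1 forms, O3-H1 forms and O1-H1 breaks, which moves H1 from one oxygen to the other. C4-O7 drops to a single bond. On the right C4 has four single bonds, to O1, to O7 and to the two methylene carbons, and the chain runs from C4 through O7 to O3, which now holds the former H1. The formal charges are gone.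

Two conventions go on the board. Unless something else is named, an energy here is an electronic energy at B3LYP-D3(BJ)/def2-SVP in the gas phase and a barrier is counted from the complex of the two partners. In the same way, the bond orders are of Wiberg's kind, in the IAO basis and the charges are IAO charges.

We begin with O1, bonded to H1 in ethanol, and with C4. 4% into the stretch of the path in which the bonds change, the electronic energy at B3LYP-D3(BJ)/def2-SVP in the gas phase stands at 3.6 kcal/mol above the complex of the two partners; C4-O1 is 2.33 Å long (bond order 0.12), O3-H1 is 1.79 Å long (0.12), O1-H1 is 1.00 Å long (0.75).

Where does the transition state lie? 37% of the stretch of the path in which the bonds change lies before the transition state. How high does it stand? The calculation gives a barrier of 6.5 kcal/mol at B3LYP-D3(BJ)/def2-SVP in the gas phase, in electronic energy, above the complex of the two partners. Beside that value we write a barrier of 6.9 kcal/mol at ωB97M-V/def2-TZVP//B3LYP-D3(BJ)/def2-SVP in the gas phase, in electronic energy, above the complex of the two partners. How far have the three forming and breaking bonds come at that point? At the transition state the three forming and breaking bonds stand, on average, at 29% of their change in bond order; under 40% counts as early and over 60% as late, so it is early; the per cent of the stretch measures something else, the place on the way.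

Now the two bonds to H1. Do O3-H1 and O1-H1 change together or one after the other? Along the path O3-H1 and O1-H1 change together. And where does each of the three bonds reach its midpoint? C4-O1 is half changed at 46% of the stretch of the path in which the bonds change; O3-H1 is half changed at 45% of that stretch; O1-H1 is half changed at 45% of that stretch.

We return to H1, and to C4 with O1. 50% into the stretch of the path in which the bonds change, the electronic energy at B3LYP-D3(BJ)/def2-SVP in the gas phase stands at 0.1 kcal/mol below the complex of the two partners; C4-O1 is 1.92 Å long (bond order 0.56), O3-H1 is 1.06 Å long (0.63), O1-H1 is 1.43 Å long (0.25). The path goes on beyond the point at 50% of that stretch: the energy there is still 30.7 kcal/mol above the minimum at the product end of the path. For the step as drawn, we have a reaction energy of -30.8 kcal/mol at B3LYP-D3(BJ)/def2-SVP in the gas phase, in electronic energy, between the minima at the two ends of the path.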